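`Br[c:7]1[cH:2][cH:8]o[cH:1]1.O=C1C=C(Cl)C(=O)[CH:6]=[CH:3]1`

Notes to self on this step. The ring to watch at the saddle point is made of six reacting atoms, C6, C8, C2, C7, C1 and C3, and the step they belong to is `Br[c:7]1[cH:2][cH:8]o[cH:1]1.O=C1C=C(Cl)C(=O)[CH:6]=[CH:3]1>>O=C1C=C(Cl)C(=O)[C@H:6]2[C@H:8]3O[C@H:1]([C:7](Br)=[CH:2]3)[C@@H:3]12`. The step drawn here, read from left to right, is a Diels-Alder reaction.

Reading the left side: in the five-membered ring, C7 carries the bromine, the ring oxygen is bonded to both C8 and C1, and C2 links C7 to C8. In the six-membered ring of the other molecule, C6 and C3 are joined by the ring double bond that carries only hydrogens, and the chlorine stands on the other ring double bond. Two bonds form, C8-C6 and C1-C3. C6-C3 drops to a single bond, C8-C2 and C7-C1 each drop to a single bond, and C2-C7 rises to a double bond. In the product, the oxygen bridges C8 and C1, and the bromine is still on C7. The transition state is exo.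

The saddle point and the minima on both sides were optimised at B3LYP-D3(BJ)/def2-SVP, in the gas phase. Both M06-2X/def2-TZVP and ωB97M-V/def2-TZVP are single points on those geometries. What does each of these two levels do to the barrier of this step? How high is the barrier at each level? And what happens to the reaction energy?

One convention to keep in mind: what follows is electronic energy at B3LYP-D3(BJ)/def2-SVP in the gas phase, with each barrier counted from the separated molecules, wherever nothing else is named. For the first of the two single points, with B3LYP-D3(BJ)/def2-SVP as the reference, M06-2X/def2-TZVP//B3LYP-D3(BJ)/def2-SVP gives a barrier, counted from the separated molecules, that is 3.8 kcal/mol higher, in electronic energy in the gas phase. For the second, with B3LYP-D3(BJ)/def2-SVP as the reference, ωB97M-V/def2-TZVP//B3LYP-D3(BJ)/def2-SVP gives a barrier, counted from the separated molecules, that is 3.0 kcal/mol higher, in electronic energy in the gas phase.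

Now the barriers themselves, level by level: the barrier in electronic energy above the separated molecules in the gas phase, always with the saddle point and the minima on both sides as optimised at B3LYP-D3(BJ)/def2-SVP, comes to 11.2 kcal/mol at B3LYP-D3(BJ)/def2-SVP, 15.0 kcal/mol at M06-2X/def2-TZVP and 14.2 kcal/mol at ωB97M-V/def2-TZVP.

The whole step, from the two molecules on the left to the product, gets the same treatment. The geometry's own level comes out with a reaction energy that comes to -9.2 kcal/mol in electronic energy between the separate, relaxed molecules of the two sides at B3LYP-D3(BJ)/def2-SVP in the gas phase. From the first single point comes a reaction energy that comes to -10.2 kcal/mol in electronic energy between the separate, relaxed molecules of the two sides at M06-2X/def2-TZVP//B3LYP-D3(BJ)/def2-SVP in the gas phase. From the second comes a reaction energy that comes to -14.3 kcal/mol in electronic energy between the separate, relaxed molecules of the two sides at ωB97M-V/def2-TZVP//B3LYP-D3(BJ)/def2-SVP in the gas phase.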